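Which bonds have to be made and broken in `CO[B:1](OC)[CH2:4][C:8](c1cccnc1)=[O:2]>>CO[B:1](OC)[O:2][C:8](c1cccnc1)=[CH2:4]`, and what barrier does the calculation give for that step?

The bond to be made is B1-O2, and the bond to be broken is B1-C4. The step drawn here, read from left to right, is a 1,3-shift of boron from carbon to oxygen in an alpha-boryl ketone. Start with the molecule on the left. Its boron, B1, carries three groups: two methoxy groups, each bound through its oxygen, and the methylene carbon C4. C4 is bonded to B1, to two hydrogens and to the carbonyl carbon C8. C8 is double-bonded to O2, and its remaining substituent is a pyridine ring. That ring has six atoms, one of them a nitrogen, and one ring carbon separates the nitrogen from the ring carbon joined to C8. Neither the ring nor a methoxy group has a bond among those that change.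

Now read along the chain of reacting atoms: B1 is joined to C4, C4 to C8, and C8 to O2. Boron and oxygen stand at the two ends of that chain, and they are the atoms that become bonded. Along the same chain, C4-C8 rises to a double bond and C8-O2 drops to a single bond. Neither drawn structure carries a formal charge, and the two are isomers, with C4 bearing two hydrogens on both sides. In the product, B1 bears three oxygens, O2 and those of the two methoxy groups, and no carbon. C4 is a terminal methylene carbon, and C8 bears C4, O2 and the pyridine ring.

Barriers from the reactant at its lowest located minimum, in electronic energy, in the gas phase, on geometries optimised at B3LYP-D3(BJ)/def2-SVP. From B3LYP-D3(BJ)/def2-SVP to ωB97M-V/def2-TZVP this step's barrier goes from 28.9 kcal/mol to 26.7 kcal/mol: by -2.2 kcal/mol. Of its class 59 steps are computed alike: for them that move has a median of -1.8 kcal/mol, and eight of ten lie between -2.7 kcal/mol and -0.8 kcal/mol: this step lies inside that span. A next step of this class computed alike: its barrier at B3LYP-D3(BJ)/def2-SVP plus the class's median, give or take 1.0 kcal/mol, is what to expect at ωB97M-V/def2-TZVP: it held in eight of ten or more of these steps. For this step too the sum came within the allowance: 27.1 kcal/mol, 0.4 kcal/mol from its barrier at ωB97M-V/def2-TZVP; with nothing added the two barriers lie 2.2 kcal/mol apart; this step is itself among the 59 steps counted.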